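Notes on this one, for later: `c1ccc([N+:3](=[CH2:5])[O-:4])cc1.O=C[CH:6]=[CH2:2]>>O=C[C@H:6]1[CH2:5][N:3](c2ccccc2)[O:4][CH2:2]1`.

On seeing these structures the forecaster thought that the formyl group should polarise the alkene, and that C2 would be its most electrophilic carbon. The step drawn here, read from left to right, is a 1,3-dipolar cycloaddition of a nitrone to an alkene. Partner A is `[CH2:5]=[N+:3]([O-:4])c1ccccc1`, which bears N3, O4 and C5, and partner B is `[CH2:2]=[CH:6]C=O`, which bears C2 and C6.

Reading only the drawing: N3 carries the phenyl ring and is joined to both O4 and C5, C6 carries the formyl group, and C2 is the methylene end of the alkene. C5-C6 forms and O4-C2 forms, and the product has a ring of five atoms made of C5, N3, O4, C2 and C6. C5-N3 drops to a single bond, and C6-C2 drops to a single bond as well.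

The forecaster reasoned that O4 was the most nucleophilic end of the dipole, and that the phenyl group on N3 would add to its donor character. It expected the dipole to donate into the alkene, with O4 reaching for C2. The forecaster expected O4-C2 to be the shorter of the two forming bonds at the transition state, and it guessed a value for each distance. It thought the electronic match between the partners would fix the height of the barrier, and it put a figure on that height. The forecaster judged that both forming bonds would still be beyond their final lengths while the pi systems were partly disrupted, and it concluded that the transition state would be central.

Now the calculation. The shape at the saddle point is endo: the formyl group points to the side of the dipole's middle atom, N3, the carbonyl group is s-trans, and the reacting atoms form a ring of five atoms. This saddle point has a single imaginary frequency of 365i cm-1, and the path runs in one stage.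

Start with the carbon-carbon distance, where the optimised structure has C5-C6 measuring 2.26 Å at the transition state. The forecast of 2.28 Å for C5-C6 came out 0.02 Å too long, which counts as a hit. The finished ring has C5-C6 measuring 1.56 Å at the product end of the path.

Over at the oxygen end, the saddle point has O4-C2 measuring 2.02 Å at the transition state. The forecast of 2.02 Å for O4-C2 came out exactly right, which counts as a hit. In the finished ring this distance is O4-C2 measuring 1.44 Å at the product end of the path. As for the motion across the saddle, of the stretching of the two forming bonds in the imaginary mode, C5-C6 makes up 58%.

Next, how far the bonding has come, which lengths alone leave open. Bond orders are Wiberg bond orders in the IAO basis and charges are IAO charges, at B3LYP-D3(BJ)/def2-SVP. For the two ring closures the calculation has C5-C6 with a bond order of 0.32 at the transition state and O4-C2 with a bond order of 0.40. Around them the old framework of dipole and alkene shows C5-N3 with a bond order of 1.38, C6-C2 with a bond order of 1.46 and N3-O4 with a bond order of 1.19. Scaled against the whole path, C5-C6 has made 32% of its change in bond order, and O4-C2 has made 40% of its change in bond order. On average the two forming bonds stand at 36% of their change in bond order. The blind forecast that the transition state would be central does not hold: this is an early transition state.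

Energies come now. To keep the convention straight for later: unless the sentence names something else, read every energy as electronic energy at ωB97M-V/def2-TZVP on geometries from B3LYP-D3(BJ)/def2-SVP in the gas phase and every barrier as measured from the separated molecules. What does it cost to bend each molecule into its saddle-point shape? The electronic distortion energy of partner A at B3LYP-D3(BJ)/def2-SVP in the gas phase, 10.9 kcal/mol, is larger than that of partner B, 6.9 kcal/mol. Set against that cost stands an electronic interaction energy of -18.3 kcal/mol between the two distorted partners at the transition state at B3LYP-D3(BJ)/def2-SVP in the gas phase. For the step as a whole there is a -35.9 kcal/mol reaction energy between the separate, relaxed molecules of the two sides, in electronic energy at ωB97M-V/def2-TZVP//B3LYP-D3(BJ)/def2-SVP in the gas phase.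

How high is the saddle itself? On the geometries optimised at B3LYP-D3(BJ)/def2-SVP, the saddle point's and those of the minima on both sides, the barrier in electronic energy above the separated molecules in the gas phase comes to 3.2 kcal/mol at M06-2X/6-311+G(d,p), 4.8 kcal/mol at ωB97X-D/6-311+G(d,p), 6.2 kcal/mol at ωB97X-D/def2-TZVP and 4.6 kcal/mol at ωB97M-V/def2-TZVP. The blind forecast of 12.0 kcal/mol for the barrier in electronic energy above the separated molecules at ωB97M-V/def2-TZVP//B3LYP-D3(BJ)/def2-SVP in the gas phase came out 7.4 kcal/mol too high.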